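`COC(=O)C[C:8](=[CH2:9])[CH-:6][N+:1]#[C:5]C`

Two groups sit next to the reacting atoms here, a methyl group on C5 and, on C8, a methylene link that carries the methyl ester: `COC(=O)C[C:8](=[CH2:9])[CH-:6][N+:1]#[C:5]C>>COC(=O)C[C:8]1=[CH:6][N:1]=[C:5](C)[CH2:9]1`.

The step drawn here, read from left to right, is a 1,5-electrocyclisation of a C-vinyl nitrile ylide.

The reactant is `[CH2:9]=[C:8]([CH-:6][N+:1]#[C:5]C)CC(=O)OC`, an open chain with five atoms in its reacting stretch: C9, C8, C6, N1 and C5. C9 is a methylene end, joined to C8 by a double bond. C8 has three neighbours: C9, C6 and the methylene of the ester side chain. C6 bears one hydrogen and the formal negative charge, and it has a single bond to N1. N1 bears the formal positive charge and has a triple bond to C5. C5 has the methyl group as its other substituent. The ester group and the side chain on C8 stand unchanged on both sides of the arrow.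

The two ends of the reacting stretch, C5 and C9, are the atoms that join. C5-C9 forms, and it is the one new bond of the step. No bond breaks. The remaining changes are changes of bond order. C5-N1 drops from a triple to a double bond. C8-C9 drops to a single bond. C6-C8 rises to a double bond. C6-N1 is drawn as a single bond on both sides. The formal charges of the reactant are absent from the drawing on the right.

The product, `COC(=O)C[C:8]1=[CH:6][N:1]=[C:5](C)[CH2:9]1`, is a neutral molecule with a new five-membered ring that contains the nitrogen. The methyl group now sits on the ring carbon C5, the ester side chain sits on the ring carbon C8, and C9 is a ring methylene.

In this class one molecule passes through the saddle point; level, geometries and harmonic frequencies: B3LYP-D3(BJ)/def2-SVP; an ideal gas, 298.15 K, 1 atm; barriers count from the reactant at its lowest located minimum. The Gibbs free energy of activation is the electronic barrier plus the changes in zero-point energy and thermal enthalpy, plus the entropy term, which is minus the temperature times the change in entropy. A correction of -1.4 kcal/mol leads from 15.1 kcal/mol in electronic energy to 13.7 kcal/mol in free energy. The entropy term alone comes to -0.5 kcal/mol: a single molecule keeps its translation and nearly all its rotation on the way to the saddle point. In the 66 reactions counted for this class the median correction is +0.7 kcal/mol, four in five from -0.2 kcal/mol to +1.0 kcal/mol; here it lies under that range. For a further reaction of the class: its electronic barrier plus 0.7 kcal/mol, margin 0.9 kcal/mol: enough in at least four of five counted reactions. Here: 15.8 kcal/mol by the sum, 13.7 kcal/mol by the calculation: 2.1 kcal/mol apart, outside the margin.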